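What does the path of `CNC(=O)[C@@H]1C[C@H:7]2[C:4](=O)[O:3][C@@H:6]1[CH:9]=[CH:1]2>>O=[C:4]=[O:3].CNC(=O)[C@@H]1C[CH:7]=[CH:1][CH:9]=[CH:6]1` look like, and how high is the climb?

Good question, and the drawing gets us a fair way before any calculation. The reactant holds a six-membered carbon ring, spanned by a bridge of two atoms. C4 carries the carbonyl oxygen and is bonded to O3 and to C7, and O3 is bonded to C6. C1 and C9 are the two carbons of the ring's double bond, with C1 next to C7 and C9 next to C6. The amide group sits on the ring carbon next to C6, and a methylene joins that carbon to C7.

Comparing the two sides of the arrow, two bonds break: C7-C4 and C6-O3. C7-C1 rises to a double bond, C9-C6 rises to a double bond, C1-C9 drops to a single bond, and O3-C4 rises to a double bond.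

The step drawn here, read from left to right, is a retro-Diels-Alder loss of carbon dioxide from the bicyclic adduct of a 2-pyrone and an alkene.

The forecaster reasoned that six electrons would move in a closed loop. It expected one transition state and no intermediate, and it expected a path in a single stage. The forecaster reasoned that C6-O3 should be more polar and easier to stretch than C7-C4. It expected C7-C4 to hold on longer because its breaking would only complete the carbon dioxide unit once the oxygen bond had loosened. The forecaster argued that the driving force should pull the transition state toward the reactant side, but that both bonds would still need considerable stretching before the new pi system could form. It concluded that the transition state would be central. The forecaster judged that this loss of carbon dioxide would need sustained heating, and it guessed a value for the barrier from that.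

Now the path itself. Unless something else is named, barriers are counted from the minimum at the reactant end of the path and given in electronic energy, in the gas phase, at B3LYP-D3(BJ)/def2-SVP. The charges are IAO charges and the bond orders are of Wiberg's kind, in the IAO basis.

The blind forecast that the path would run in one stage holds: the path has a single stage.

Begin with C7-C4 and C6-O3: the point at 3% of the stretch of the path in which the bonds change has an electronic energy at B3LYP-D3(BJ)/def2-SVP in the gas phase of 9.4 kcal/mol above the minimum at the reactant end of the path, with 1.53 Å for C7-C4 (bond order 0.92), 1.63 Å for C6-O3 (0.81).

Now return to C6-O3 and C7-C4: the point at 51% of that stretch has an energy of 31.7 kcal/mol, with 1.77 Å for C7-C4 (bond order 0.60), 2.19 Å for C6-O3 (0.26).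

The path goes on beyond the point at 51% of that stretch: the energy there is still 40.4 kcal/mol above the minimum at the product end of the path. The step has a reaction energy of -8.7 kcal/mol in electronic energy between the minima at the two ends of the path at B3LYP-D3(BJ)/def2-SVP in the gas phase.

Do C6-O3 and C7-C4 change together or one after the other? The blind forecast that C6-O3 would change before C7-C4 along the path holds: along the path C6-O3 changes before C7-C4. C6-O3 reaches half of its change at 38% of the stretch of the path in which the bonds change, and C7-C4 reaches half of its change at 60% of that stretch.

Where does the transition state lie? The blind forecast that the transition state would be central holds: the two breaking bonds have made 53% of their change in bond order at the transition state, on average: by that measure (under 40% early, over 60% late) it is central; where it lies on the way, in per cent of the stretch, is another measure. At the transition state, C6-O3 is further along than C7-C4.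

How high is the climb, then? It comes out as a barrier of 38.7 kcal/mol in electronic energy above the minimum at the reactant end of the path at ωB97M-V/def2-TZVP//B3LYP-D3(BJ)/def2-SVP in the gas phase. The path itself has a barrier of 31.7 kcal/mol in electronic energy above the minimum at the reactant end of the path at B3LYP-D3(BJ)/def2-SVP in the gas phase. The blind forecast of 31.0 kcal/mol for the barrier in electronic energy above the minimum at the reactant end of the path at B3LYP-D3(BJ)/def2-SVP in the gas phase came out 0.7 kcal/mol too low, which counts as a hit.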